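I start with what is drawn. The diene `[CH2:1]=[CH:2][CH:6]=[CH2:8]` is a chain of four carbons, C1, C2, C6 and C8, with a methylene group at each end and nothing but hydrogen on any of them. The alkene `[CH2:4]=[CH:9][N+](=O)[O-]` has a nitro group on C9, and C4 is a plain methylene end. The product `O=[N+]([O-])[C@@H:9]1[CH2:8][CH:6]=[CH:2][CH2:1][CH2:4]1` is a six-membered ring with one double bond, and the nitro group still stands on C9.

I commit to the bond list. C1-C4 forms. C8-C9 forms. C2-C6 rises to a double bond. C1-C2 drops to a single bond. C6-C8 drops to a single bond. C4-C9 drops to a single bond. At the saddle point the reacting atoms form a ring of six atoms, and this is the exo approach.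

The saddle point and the minima on both sides were optimised at B3LYP-D3(BJ)/def2-SVP. Every other level is a single point on those structures. How high is the barrier at the geometry's own level? What does each of the other levels make of it?

I need a convention now: unless something else is named, an energy here is an electronic energy at B3LYP-D3(BJ)/def2-SVP in the gas phase, and a barrier is counted from the separated molecules. For the climb to the saddle point the calculation finds a barrier in electronic energy above the separated molecules at B3LYP-D3(BJ)/def2-SVP in the gas phase that comes to 8.6 kcal/mol. For the whole step I note a reaction energy in electronic energy between the separate, relaxed molecules of the two sides at B3LYP-D3(BJ)/def2-SVP in the gas phase that comes to -50.9 kcal/mol.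

I keep the basis set and go through the other levels by name. The next entry is a barrier in electronic energy above the separated molecules at B3LYP/def2-SVP//B3LYP-D3(BJ)/def2-SVP in the gas phase that comes to 16.8 kcal/mol. As for the shift, going from B3LYP-D3(BJ)/def2-SVP to B3LYP/def2-SVP//B3LYP-D3(BJ)/def2-SVP, in electronic energy in the gas phase, raises the barrier, counted from the separated molecules, by 8.2 kcal/mol.

Next level. Here I get a barrier in electronic energy above the separated molecules at PBE0-D3(BJ)/def2-SVP//B3LYP-D3(BJ)/def2-SVP in the gas phase that comes to 6.8 kcal/mol. Against the geometry's own level, going from B3LYP-D3(BJ)/def2-SVP to PBE0-D3(BJ)/def2-SVP//B3LYP-D3(BJ)/def2-SVP, in electronic energy in the gas phase, lowers the barrier, counted from the separated molecules, by 1.8 kcal/mol. With the other basis set, going from B3LYP-D3(BJ)/def2-SVP to PBE0-D3(BJ)/def2-TZVP//B3LYP-D3(BJ)/def2-SVP, in electronic energy in the gas phase, moves the barrier, counted from the separated molecules, by 0.7 kcal/mol, which counts as about the same.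

Two levels remain. One of them yields a barrier in electronic energy above the separated molecules at M06-2X/def2-TZVP//B3LYP-D3(BJ)/def2-SVP in the gas phase that comes to 13.9 kcal/mol. For the shift, going from B3LYP-D3(BJ)/def2-SVP to M06-2X/def2-TZVP//B3LYP-D3(BJ)/def2-SVP, in electronic energy in the gas phase, raises the barrier, counted from the separated molecules, by 5.2 kcal/mol. For the remaining level, going from B3LYP-D3(BJ)/def2-SVP to ωB97M-V/def2-TZVP//B3LYP-D3(BJ)/def2-SVP, in electronic energy in the gas phase, raises the barrier, counted from the separated molecules, by 7.0 kcal/mol.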